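Read from left to right, `N#[C:6][O:9][C:4](=O)[NH2:7]>>O=[C:4]=[O:9].N#[C:6][NH2:7]` asks for one bond to be made, N7-C6, and two to be broken, O9-C6 and C4-N7. The class of this step gathers steps that start from one molecule, drawn from two public data sets and recomputed alike, in each of which, as here, a carbon-nitrogen bond forms, a carbon-nitrogen bond breaks, a carbon-oxygen bond breaks and a carbon-oxygen single bond becomes a double bond. Of a structure only the changing bonds, and which of them have an atom in common, decide on membership; 10 non-hydrogen atoms is the largest member's size.

The reactant `N#[C:6][O:9][C:4]([NH2:7])=O` is carbamoyl cyanate, a single open chain of heavy atoms. Its cyano carbon C6 carries a triple bond to the terminal nitrogen and a single bond to the bridging oxygen O9. O9 links C6 to the carbonyl carbon C4, and both of its bonds are single as drawn. C4 bears the carbonyl oxygen by a double bond and N7 by a single bond; N7 is the nitrogen of an amino group with two hydrogens. Along the chain, N7, C4, O9 and C6 stand in a row, with N7 and C6 at the two ends of that stretch. At the saddle point these four reacting atoms form a ring of four atoms. The one molecule then gives two. C4-O9 rises to a double bond, and C4 now bears two doubly bonded oxygens in carbon dioxide, `O=C=O`. N7, with its two hydrogens, now stands on C6 in cyanamide, `N#CN`.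

Barriers from the minimum at the reactant end of the path, in electronic energy, in the gas phase, on geometries optimised at B3LYP-D3(BJ)/def2-SVP. At B3LYP-D3(BJ)/def2-SVP this step's barrier is 51.2 kcal/mol, at ωB97M-V/def2-TZVP 49.9 kcal/mol: a move by -1.3 kcal/mol. Over 128 steps of the class, computed alike, that change has a median of +1.0 kcal/mol; its middle eight tenths run from -1.4 kcal/mol to +4.9 kcal/mol: this step lies inside that span. Here the allowance outweighs the class's median move, +1.0 kcal/mol; take the barrier at B3LYP-D3(BJ)/def2-SVP of a next step computed alike and add the median of its class; the barrier at ωB97M-V/def2-TZVP should lie within 3.9 kcal/mol of that: of the steps counted, eight of ten or more bear that out. If nothing is added, this step's barrier at B3LYP-D3(BJ)/def2-SVP is 1.3 kcal/mol off the one at ωB97M-V/def2-TZVP; once the median is added the distance is 2.3 kcal/mol (the sum: 52.2 kcal/mol): within the allowance; here the barrier at B3LYP-D3(BJ)/def2-SVP taken as it is lies nearer than the sum. This step is one of the 128 steps counted.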